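Both ends of the diene in `C1CC12[CH:4]=[CH:2][CH:8]=[CH:3]2.CCC[CH:1]=[O:7]>>CCC[C@H:1]1[C@@H:4]2C3(CC3)[C@@H:3]([CH:8]=[CH:2]2)[O:7]1`, C3 and C4, are bonded to one ring carbon, and that carbon is also a member of a cyclopropane ring. The inner carbons of the diene, C2 and C8, carry hydrogen alone. In the partner, the carbonyl carbon C1 bears a propyl group and a hydrogen, while O7 has no further substituent. Reading the two sides of the arrow, C4-C1 forms and C3-O7 forms. C1-O7 drops to a single bond, C4-C2 drops to a single bond, C8-C3 drops to a single bond, and C2-C8 rises to a double bond. The cyclopropane ring stays unchanged on the carbon that now bridges C3 and C4. The step drawn here, read from left to right, is a hetero-Diels-Alder reaction of a diene with a heterodienophile. In the calculated transition state the reacting atoms form a ring of six atoms, and the arrangement is endo, with the propyl group as the reference.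

How high is the barrier of this step? From which starting point is that height counted, and what becomes of the number on the same structures at another level of theory? Energies are given in electronic energy at ωB97M-V/def2-TZVP//B3LYP-D3(BJ)/def2-SVP in the gas phase and a barrier is counted from the separated molecules, unless something else is named. For the saddle point of this step, the calculation finds a 23.7 kcal/mol barrier at ωB97M-V/def2-TZVP//B3LYP-D3(BJ)/def2-SVP in the gas phase, in electronic energy, above the separated molecules. The minimum at the reactant end of the path is a second starting point, the complex of the two partners. Counting from that minimum yields a 28.4 kcal/mol barrier at ωB97M-V/def2-TZVP//B3LYP-D3(BJ)/def2-SVP in the gas phase, in electronic energy, above the complex of the two partners. The gap between the two starting points is also available at the level used for the geometries. Counted from the complex of the two partners the barrier in electronic energy at B3LYP-D3(BJ)/def2-SVP in the gas phase is 5.8 kcal/mol higher than counted from the separated molecules. Keep basis-set superposition in mind: with a double-zeta basis, partners that sit close use each other's basis functions, so the complex and the saddle point both come out a few kcal/mol too low relative to the separated molecules.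

The next question concerns the method alone: the structures stay fixed and only the evaluation of their energies changes. One set of structures, the saddle point and the minima on both sides as optimised at B3LYP-D3(BJ)/def2-SVP, gives a barrier in electronic energy above the separated molecules in the gas phase of 20.9 kcal/mol at B3LYP-D3(BJ)/def2-SVP, 25.4 kcal/mol at M06-2X/def2-TZVP, 17.8 kcal/mol at PBE0-D3(BJ)/def2-SVP, 20.2 kcal/mol at PBE0-D3(BJ)/def2-TZVP and 23.7 kcal/mol at ωB97M-V/def2-TZVP. Each of these values can also be set against the level at which the structures were optimised. With B3LYP-D3(BJ)/def2-SVP as the reference, M06-2X/def2-TZVP//B3LYP-D3(BJ)/def2-SVP gives a barrier, counted from the separated molecules, that is 4.5 kcal/mol higher, in electronic energy in the gas phase. In the same comparison, with B3LYP-D3(BJ)/def2-SVP as the reference, PBE0-D3(BJ)/def2-SVP//B3LYP-D3(BJ)/def2-SVP gives a barrier, counted from the separated molecules, that is 3.1 kcal/mol lower, in electronic energy in the gas phase. Last in this comparison, with B3LYP-D3(BJ)/def2-SVP as the reference, PBE0-D3(BJ)/def2-TZVP//B3LYP-D3(BJ)/def2-SVP moves the barrier, counted from the separated molecules, by no more than 0.7 kcal/mol, in electronic energy in the gas phase: the two values count as about the same.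

Where does the step lead? Its two ends are the complex and the product `CCC[C@@H]1O[C@@H]2C=C[C@H]1C21CC1`. The step has a reaction energy of -2.2 kcal/mol at ωB97M-V/def2-TZVP//B3LYP-D3(BJ)/def2-SVP in the gas phase, in electronic energy, between the minima at the two ends of the path. The calculation also returns a reaction energy of 1.7 kcal/mol at B3LYP-D3(BJ)/def2-SVP in the gas phase, in electronic energy, between the minima at the two ends of the path.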